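`[H]/N=[C:4](\[O:7]C)[C:8](C)=[CH2:3]`

On C4 of this molecule sit a methoxy oxygen, O7, and a nitrogen carrying one hydrogen, and next to C4 stands C8 with its methyl group and the methylene end C3: `[H]/N=[C:4](\[O:7]C)[C:8](C)=[CH2:3]>>C[O:7][CH2:3][C:8](C)=[C:4]=N`. In this step, as in every member of its class, a carbon-oxygen bond forms, a carbon-oxygen bond breaks, a carbon-carbon single bond becomes a double bond and a carbon-carbon double bond becomes a single bond; the members are steps that start from one molecule, all from two public data sets and recomputed here. Of a structure only the changing bonds, and which of them have an atom in common, decide on membership; 10 non-hydrogen atoms is the largest member's size. As drawn, the reactant is an imidate with no ring and no formal charge. O7 holds two single bonds, one to C4 and one to its methyl carbon. The two double bonds of the reactant, C4 to nitrogen and C8 to C3, are joined through the C8-C4 single bond. The methoxy group is the part that changes carbon: C3-O7 forms at the methylene end and O7-C4 breaks at the imidate carbon. C3-C8 drops to a single bond, and C8-C4 rises to a double bond. At the saddle point C3, C8, C4 and O7 make up a ring of four atoms. The product `C[O:7][CH2:3][C:8](C)=[C:4]=N` is a ketenimine, and what is new in it is a run of two double bonds, C8 to C4 and C4 to nitrogen. C4 now bears no oxygen, and C3 is a methylene group bearing the methoxy oxygen. The two barriers told here count from the minimum at the reactant end of the path; in this class one molecule passes through the saddle point; all at B3LYP-D3(BJ)/def2-SVP in the gas phase, the geometries and harmonic frequencies too. A barrier with zero-point energy is the electronic barrier plus the change in the energy that vibrations retain at absolute zero. This step's barrier is 73.0 kcal/mol in electronic energy and 69.9 kcal/mol with zero-point energy: a correction of -3.1 kcal/mol. Among 284 steps of this class the correction runs from -3.2 kcal/mol to -1.6 kcal/mol in four cases of five, with -2.5 kcal/mol as its median; the step told here lies inside that range. For a further step of the class: its electronic barrier less 2.5 kcal/mol, margin 0.9 kcal/mol: enough in at least four of five counted steps. 73.0 kcal/mol less 2.5 kcal/mol leaves 70.5 kcal/mol; computed: 69.9 kcal/mol; the gap, 0.6 kcal/mol, lies inside the margin.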